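`CO[C:1]1=[CH:2][C:8](=O)[C@@H:7]1CC#N`

I read the ring off the drawing. It has four atoms: C1, C2, C8 and C7. C8 carries the carbonyl oxygen. C1 carries the methoxy group. C7 is the saturated ring carbon, joined to C8 and to C1, and it carries the one group that changes. One member has cyanomethyl there: `COC1=CC(=O)[C@@H]1CC#N`. The other has trifluoromethoxy: `COC1=CC(=O)[C@@H]1OC(F)(F)F`.

Now I write out the step for the cyanomethyl member: `CO[C:1]1=[CH:2][C:8](=O)[C@@H:7]1CC#N>>CO/[C:1]([CH:2]=[C:8]=O)=[CH:7]/CC#N`. C8-C7 breaks. C8-C2 gains double-bond character. C1-C7 gains double-bond character. C2-C1 drops to a single bond. So the varied group sits directly on an atom that loses a bond.

I take up the forecast made from the structures alone. The forecaster reasoned that the C7 group would have to rotate inward. It expected the oxygen lone pairs of the trifluoromethoxy group to press on the electrons of the breaking bond. It thought the trifluoromethyl part would soften that penalty and leave the lone pairs in place. It expected the cyanomethyl group to carry no such penalty, with no lone pair on its attached carbon. The forecaster concluded that the cyanomethyl member would have the lower barrier and that the trifluoromethoxy member would lie some way above it.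

Barriers are counted from the reactant at its lowest located minimum; unless something else is named they are given in electronic energy, in the gas phase, at ωB97M-V/def2-TZVP//B3LYP-D3(BJ)/def2-SVP. The blind forecast that the cyanomethyl member would have the lower barrier holds: the barrier in electronic energy above the reactant at its lowest located minimum at ωB97M-V/def2-TZVP//B3LYP-D3(BJ)/def2-SVP in the gas phase for the cyanomethyl member, 30.3 kcal/mol, is lower than that for the trifluoromethoxy member, 32.6 kcal/mol. On the size of the gap, the blind forecast of 4.0 kcal/mol for the gap by which the cyanomethyl member would lie below the other, both barriers taken in electronic energy above the reactant at its lowest located minimum at ωB97M-V/def2-TZVP//B3LYP-D3(BJ)/def2-SVP in the gas phase, came out 1.7 kcal/mol too large, which counts as a hit.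

Now I set the two barriers against each other. The barrier in electronic energy above the reactant at its lowest located minimum at ωB97M-V/def2-TZVP//B3LYP-D3(BJ)/def2-SVP in the gas phase of the trifluoromethoxy member lies 2.3 kcal/mol above that of the cyanomethyl member.

I move to the transition states, one member beside the other. The bond to ask about is C8-C7, on the atom with the varied group. I need a yardstick for it. By bond order is meant the Wiberg bond order in the IAO basis, at B3LYP-D3(BJ)/def2-SVP. The share of its change in bond order that C8-C7 has made at the transition state of the cyanomethyl member, 62%, and that at the transition state of the trifluoromethoxy member, 64%, are about the same. I note that and go on.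

Where on the path do these saddle points sit? The transition state is late in both members.

Then the end of the step. Where do the products lie against the reactants? The reaction energy in electronic energy between the separate, relaxed molecules of the two sides at ωB97M-V/def2-TZVP//B3LYP-D3(BJ)/def2-SVP in the gas phase for the cyanomethyl member, 4.4 kcal/mol, and that for the trifluoromethoxy member, 3.8 kcal/mol, are about the same.

One last look at the same pair of barriers. The barrier in electronic energy above the reactant at its lowest located minimum at B3LYP-D3(BJ)/def2-SVP in the gas phase for the cyanomethyl member, 27.2 kcal/mol, is lower than that for the trifluoromethoxy member, 29.5 kcal/mol.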